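The bonds to be made and broken in `COC[CH2:7][OH:8].Brc1ccc([N:1]=[CH2:4])cc1>>COC[CH:7]=[O:8].Brc1ccc([NH:1][CH3:4])cc1` are H7-C4 and H8-N1, which form, and H7-C7 and O8-H8, which break. Both hydrogens start on the alcohol `COC[CH2:7][OH:8]`, with H7 on C7 and H8 on O8. Both end on the nitrogen and carbon of the imine `[CH2:4]=[N:1]c1ccc(Br)cc1`, with the former H7 on C4 and the former H8 on N1. In the drawing, C7-O8 rises to a double bond and C4-N1 drops to a single bond. The two products are the aldehyde `COCC=O` and the amine `CNc1ccc(Br)cc1`. The methoxy group and the bromine-bearing ring stand unchanged on the two sides of the drawn reaction. As drawn, from left to right, this step is an uncatalysed transfer of two hydrogens from an alcohol to an imine.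

The saddle point and the minima on both sides were optimised at B3LYP-D3(BJ)/def2-SVP, in the gas phase. The other two levels discussed here, M06-2X/6-31G(d) and PBE0-D3(BJ)/def2-SVP, are single points on those geometries. Three questions are open. What does each single point do to the barrier? How high is the barrier at each level? What energy does each level assign to the step as a whole? The discussion covers this one saddle point and these three levels, and it leaves aside the matter of which level is right. The setting, unless another is named: electronic energy, B3LYP-D3(BJ)/def2-SVP, the gas phase, with a barrier measured from the separated molecules.

The shifts come before the barriers, one level at a time. From B3LYP-D3(BJ)/def2-SVP to M06-2X/6-31G(d)//B3LYP-D3(BJ)/def2-SVP the barrier, counted from the separated molecules, rises by 8.8 kcal/mol; both barriers are in electronic energy in the gas phase. Turning to the second single point, from B3LYP-D3(BJ)/def2-SVP to PBE0-D3(BJ)/def2-SVP//B3LYP-D3(BJ)/def2-SVP the barrier, counted from the separated molecules, falls by 1.8 kcal/mol; both barriers are in electronic energy in the gas phase.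

Now the barriers themselves, beginning at the level of the geometries and keeping the same order of levels. The calculation arrives there at a 17.6 kcal/mol barrier at B3LYP-D3(BJ)/def2-SVP in the gas phase, in electronic energy, above the separated molecules. The first single point yields a 26.4 kcal/mol barrier at M06-2X/6-31G(d)//B3LYP-D3(BJ)/def2-SVP in the gas phase, in electronic energy, above the separated molecules. The second single point comes out with a 15.8 kcal/mol barrier at PBE0-D3(BJ)/def2-SVP//B3LYP-D3(BJ)/def2-SVP in the gas phase, in electronic energy, above the separated molecules.

What remains is the energy of the step from end to end, read from the alcohol and the imine on the left to the aldehyde and the amine on the right. The level of the geometries assigns it a reaction energy of -9.9 kcal/mol at B3LYP-D3(BJ)/def2-SVP in the gas phase, in electronic energy, between the separate, relaxed molecules of the two sides. The first single point yields a reaction energy of -7.6 kcal/mol at M06-2X/6-31G(d)//B3LYP-D3(BJ)/def2-SVP in the gas phase, in electronic energy, between the separate, relaxed molecules of the two sides. The second closes the series with a reaction energy of -10.7 kcal/mol at PBE0-D3(BJ)/def2-SVP//B3LYP-D3(BJ)/def2-SVP in the gas phase, in electronic energy, between the separate, relaxed molecules of the two sides.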